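One bond has to form and two have to break in `C[N+:1](C)([CH2:3][CH3:4])[CH-:7]c1ccoc1>>[CH2:4]=[CH2:3].C[N:1](C)[CH2:7]c1ccoc1`: H4-C7 forms, H4-C4 breaks and C3-N1 breaks. In the reactant, C7 carries the negative formal charge and N1 the positive one, and these two atoms are bonded to each other. N1 also bears two methyl groups and an ethyl group, whose carbons are C3, bonded to N1, and C4, the terminal methyl carbon. H4 is one of the three hydrogens on C4. C7 bears one hydrogen and a furan ring, attached through a ring carbon that has no bond to the ring oxygen. Read across the arrow, H4 moves from C4 to C7 and C3 leaves N1. C4-C3 rises to a double bond, N1 remains bonded to C7, and both formal charges are gone. The products are the alkene `C=C` and the tertiary amine `CN(C)Cc1ccoc1`. The step drawn here, read from left to right, is an alpha',beta elimination of a free ammonium ylide over five centres, the ylide carbon taking the beta hydrogen, giving an alkene and a tertiary amine.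

How high is the barrier of this step? From which point is it counted, and what number does each level of theory give for the same saddle point? Unless something else is named, an energy here is an electronic energy at ωB97M-V/def2-TZVP on geometries from B3LYP-D3(BJ)/def2-SVP in the gas phase, and a barrier is counted from the reactant at its lowest located minimum. The calculation finds a barrier in electronic energy above the reactant at its lowest located minimum at ωB97M-V/def2-TZVP//B3LYP-D3(BJ)/def2-SVP in the gas phase that comes to 18.2 kcal/mol for this saddle point. One molecule stands on the left of the arrow, so no complex of two partners enters the count. The minimum at the reactant end of the path is a starting point of its own. Counted from there, the step has a barrier in electronic energy above the minimum at the reactant end of the path at ωB97M-V/def2-TZVP//B3LYP-D3(BJ)/def2-SVP in the gas phase that comes to 18.2 kcal/mol.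

The level of theory is the next thing to vary, with the structures left untouched. With the saddle point and the minima on both sides kept as optimised at B3LYP-D3(BJ)/def2-SVP, the barrier in electronic energy above the reactant at its lowest located minimum in the gas phase comes to 7.4 kcal/mol at B3LYP-D3(BJ)/def2-SVP, 8.3 kcal/mol at B3LYP-D3(BJ)/6-31G(d), 8.4 kcal/mol at B3LYP-D3(BJ)/def2-TZVP, 17.2 kcal/mol at M06-2X/6-311+G(d,p) and 18.2 kcal/mol at ωB97M-V/def2-TZVP. Three of these values can be set against the value on the level at which the geometries were optimised. Two of the comparisons keep the functional and change the basis set. In electronic energy in the gas phase, the change from B3LYP-D3(BJ)/def2-SVP to B3LYP-D3(BJ)/6-31G(d)//B3LYP-D3(BJ)/def2-SVP moves the barrier, counted from the reactant at its lowest located minimum, by 0.9 kcal/mol, which counts as about the same, and in electronic energy in the gas phase, the change from B3LYP-D3(BJ)/def2-SVP to B3LYP-D3(BJ)/def2-TZVP//B3LYP-D3(BJ)/def2-SVP moves the barrier, counted from the reactant at its lowest located minimum, by 1.0 kcal/mol, which counts as about the same. The third comparison changes the functional as well. In electronic energy in the gas phase, the change from B3LYP-D3(BJ)/def2-SVP to M06-2X/6-311+G(d,p)//B3LYP-D3(BJ)/def2-SVP raises the barrier, counted from the reactant at its lowest located minimum, by 9.8 kcal/mol.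

Where does the path end, with the alkene and the amine formed? The step has a reaction energy in electronic energy between the minima at the two ends of the path at ωB97M-V/def2-TZVP//B3LYP-D3(BJ)/def2-SVP in the gas phase that comes to -32.8 kcal/mol. It also has a reaction energy in electronic energy between the minima at the two ends of the path at B3LYP-D3(BJ)/def2-SVP in the gas phase that comes to -33.6 kcal/mol.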